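`C[S@:9](=[O:1])[C:8](C)(C)[CH2:7]c1cccnc1`

Notes on one substrate, `C[S@@:9](=[O:1])[C:8](C)(Cc1cccnc1)[CH3:4]`. S9 carries O1 and a methyl group, and its remaining bond goes to C8. C8 has no hydrogen of its own: besides S9 it holds two methyl groups and a methylene group, and that methylene group bears the pyridine ring. Two kinds of carbon with hydrogens therefore sit next to C8. Counting from the drawing, the two methyl groups on C8 hold six hydrogens and the methylene group holds two. The fork comes down to one question: which hydrogen goes to O1?

Watch the labels, they change between the two drawings. S9, O1 and C8 keep theirs. The methyl carbon that reacts is C4, with its hydrogen H4; the methylene carbon is C7, with its hydrogen H7.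

The methyl hydrogen path is drawn as `C[S@@:9](=[O:1])[C:8](C)(Cc1cccnc1)[CH3:4]>>C[S:9][OH:1].C[C:8](Cc1cccnc1)=[CH2:4]`. H4-O1 forms, H4-C4 breaks, C8-S9 breaks, O1-S9 drops to a single bond, and C4-C8 rises to a double bond. The alkene `C=C(C)Cc1cccnc1` has a methylene end, and the ring stays on its methylene group.

The methylene hydrogen path is drawn as `C[S@:9](=[O:1])[C:8](C)(C)[CH2:7]c1cccnc1>>C[S:9][OH:1].C[C:8](C)=[CH:7]c1cccnc1`. H7-O1 forms, H7-C7 breaks, C8-S9 breaks, O1-S9 drops to a single bond, and C7-C8 rises to a double bond. In the alkene `C[C:8](C)=[CH:7]c1cccnc1`, C8 keeps two methyl groups and C7 holds the ring and one hydrogen. The sulfur fragment `CSO` is the same on both paths. The paths are drawn from mirror images of the substrate, but either enantiomer can take either path.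

Open questions for each path: how far have the two bonds to the moving hydrogen come at the transition state, how high is the barrier, and can the two barriers be told apart?

Start with bond progress: bond orders are Wiberg bond orders in the IAO basis, at B3LYP-D3(BJ)/def2-SVP. On the methyl side, H4-C4 stands at 49% of its change in bond order at the transition state of the methyl hydrogen path, and H4-O1 stands at 47% of its change in bond order. Over on the methylene side, H7-C7 stands at 50% of its change in bond order at the transition state of the methylene hydrogen path, and H7-O1 stands at 48% of its change in bond order.

Now the energies. The setting, unless another is named: electronic energy, ωB97M-V/def2-TZVP//B3LYP-D3(BJ)/def2-SVP, the gas phase, with a barrier measured from the reactant at its lowest located minimum. Set side by side, the barrier in electronic energy above the reactant at its lowest located minimum at ωB97M-V/def2-TZVP//B3LYP-D3(BJ)/def2-SVP in the gas phase on the methylene hydrogen path, 34.3 kcal/mol, and that on the methyl hydrogen path, 35.3 kcal/mol, are about the same. The gap between them, in the calculation: the barrier in electronic energy above the reactant at its lowest located minimum at ωB97M-V/def2-TZVP//B3LYP-D3(BJ)/def2-SVP in the gas phase of the methyl hydrogen path and that of the methylene hydrogen path lie 1.0 kcal/mol apart, which counts as about the same. On the fork itself, the methylene hydrogen path and the methyl hydrogen path lie too close to name a winner.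

What sets the two transition states apart? Take position along the path: the transition state is central in both paths. Next, the moving hydrogen on the methyl side: at the transition state of the methyl hydrogen path, H4-C4 and H4-O1 are about equally far along. For the moving hydrogen on the methylene side, H7-C7 and H7-O1 are about equally far along at the transition state of the methylene hydrogen path. Looking at the whole bond reorganisation, the two paths are about the same in the mean share of their change in bond order that the three forming and breaking bonds have made, the share of its change in bond order that C8-S9 has made and the synchronicity, all at the transition state.

The drawn products are where the two paths part: one alkene has its double bond at a methylene end, the other has it on the carbon that bears the ring. How do the two sides of each reaction compare? In the calculation, the reaction energy in electronic energy between the separate, relaxed molecules of the two sides at ωB97M-V/def2-TZVP//B3LYP-D3(BJ)/def2-SVP in the gas phase on the methylene hydrogen path, 16.9 kcal/mol, is lower than that on the methyl hydrogen path, 18.4 kcal/mol.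

A second pair of barriers to keep beside the ones above: the barrier in electronic energy above the reactant at its lowest located minimum at B3LYP-D3(BJ)/def2-SVP in the gas phase on the methyl hydrogen path, 24.0 kcal/mol, is higher than that on the methylene hydrogen path, 21.6 kcal/mol.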